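Which bonds, between which labelled atoms, have to be made and which broken in `O=c1o[cH:2][cH:5][cH:8][cH:7]1.c1csc([C:6]#[CH:3])c1>>O=C1O[C@@H:2]2[CH:5]=[CH:8][C@H:7]1[C:6](c1cccs1)=[CH:3]2`?

The step drawn here, read from left to right, is a Diels-Alder reaction of a 2-pyrone with an alkyne.

Two bonds form, C7-C6 and C2-C3, and no bond breaks as drawn; both new bonds join the two molecules. On the left stands `O=c1[cH:7][cH:8][cH:5][cH:2]o1`, a six-membered ring with one ring oxygen and a carbonyl group. Its reacting atoms are C2, bonded to the ring oxygen, and C7, bonded to the carbonyl carbon, and each of them carries one hydrogen. Between them lie C5 and C8. The alkyne `[CH:3]#[C:6]c1cccs1` has a thiophene ring on C6, attached through the ring carbon next to sulfur, and one hydrogen on C3. In the pyrone, C5-C2 and C7-C8 each drop to a single bond, and C8-C5 rises to a double bond. The triple bond C6-C3 of the alkyne is a double bond on the product side, with the thiophene ring still on C6. The product `O=C1O[C@@H:2]2[CH:5]=[CH:8][C@H:7]1[C:6](c1cccs1)=[CH:3]2` is a bicyclic lactone with C2 and C7 as bridgeheads, each bearing one hydrogen. Three bridges of two atoms link them: the ring oxygen with the carbonyl carbon, C5 with C8, and C3 with C6.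

Electronic energies in the gas phase are used throughout; by reaction energy is meant the difference between the separate, relaxed molecules of the two sides; only the level of the energy changes: the geometries are those of B3LYP-D3(BJ)/def2-SVP. From B3LYP-D3(BJ)/def2-SVP to ωB97M-V/def2-TZVP this step's reaction energy goes from -37.4 kcal/mol to -39.4 kcal/mol: the reaction energy shifts by -2.0 kcal/mol. In this class, with 389 steps counted, the median shift is -2.1 kcal/mol and eight of ten fall between -3.2 kcal/mol and -1.2 kcal/mol; this step, one of those counted, lies inside that span. As to a further step of the class, the class's rule gives its reaction energy at ωB97M-V/def2-TZVP as the one at B3LYP-D3(BJ)/def2-SVP less 2.1 kcal/mol, usually to within 1.1 kcal/mol, that span's farthest reach from its median; the margin is on the shift between the two levels alone, not on how accurate either level is. Applied to this step, the rule turns -37.4 kcal/mol into -39.5 kcal/mol (less 2.1 kcal/mol); the calculation at ωB97M-V/def2-TZVP has -39.4 kcal/mol, a gap of 0.1 kcal/mol, inside the margin.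

How often such an estimate holds was counted on some computed cases of the class; for further cases it may hold less often.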